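What sits around the reacting atoms? The step as drawn is `CC[C:9](=[O:3])/[C:5](OC(=O)OC)=[C:6](/C)[O:7][SiH3:8]>>CC/[C:9]([O:3][SiH3:8])=[C:5](\OC(=O)OC)[C:6](C)=[O:7]`. On the left, Si8 sits on O7, and O7 stands on C6, which also bears a methyl group. O3 is a carbonyl oxygen on C9, and C9 carries an ethyl group. Between C6 and C9 lies C5, which bears the carbonate group through an oxygen.

As drawn, from left to right, this step is a 1,5-shift of a silyl group between the two oxygens of a silyl enol ether of a 1,3-dicarbonyl compound.

What has to change? The O3-Si8 bond forms and the O7-Si8 bond breaks. C9-C5 and C6-O7 each rise to a double bond, while O3-C9 and C5-C6 each drop to a single bond.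

From the structures one would expect silicon to bond briefly to both oxygens at once. The forecaster reasoned that the conjugated backbone would hold the two oxygens close together. It thought that silicon would tolerate five-coordination well. The forecaster expected a barrier typical of intramolecular silyl transfers in chelating frameworks. It judged that the carbonate group would not differentiate the two sides. It expected ethyl and methyl to stabilize a carbonyl and an enol ether to nearly the same degree. The forecaster expected the two sides to lie very close in energy, with the product slightly the less stable.

How high is the barrier, then? Any number needs its terms first: unless something else is named, an energy here is an electronic energy at ωB97M-V/def2-TZVP on geometries from B3LYP-D3(BJ)/def2-SVP in the gas phase, and a barrier is counted from the reactant at its lowest located minimum. The transition state gives a barrier of 5.9 kcal/mol in electronic energy above the reactant at its lowest located minimum at ωB97M-V/def2-TZVP//B3LYP-D3(BJ)/def2-SVP in the gas phase. On the height, the blind forecast of 17.0 kcal/mol for the barrier in electronic energy above the reactant at its lowest located minimum at ωB97M-V/def2-TZVP//B3LYP-D3(BJ)/def2-SVP in the gas phase lies 11.1 kcal/mol over the calculated value.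

Is that count tied to its starting point? A second zero answers this: the path also carries a barrier of 4.8 kcal/mol in electronic energy above the minimum at the reactant end of the path at ωB97M-V/def2-TZVP//B3LYP-D3(BJ)/def2-SVP in the gas phase.

Does the number rest on one method? Keeping the structures of the saddle point and of the minima on both sides as B3LYP-D3(BJ)/def2-SVP gave them, the barrier in electronic energy above the reactant at its lowest located minimum in the gas phase is 5.3 kcal/mol at B3LYP-D3(BJ)/def2-SVP, 5.1 kcal/mol at B3LYP/6-31G(d), 4.5 kcal/mol at B3LYP-D3(BJ)/6-31G(d), 5.7 kcal/mol at B3LYP-D3(BJ)/def2-TZVP and 5.9 kcal/mol at ωB97M-V/def2-TZVP. Each change of method deserves its own look. For the first, set against B3LYP-D3(BJ)/def2-SVP, B3LYP/6-31G(d)//B3LYP-D3(BJ)/def2-SVP moves the barrier, counted from the reactant at its lowest located minimum, by 0.2 kcal/mol, which counts as about the same, both in electronic energy in the gas phase. A second check adds dispersion to that basis: set against B3LYP-D3(BJ)/def2-SVP, B3LYP-D3(BJ)/6-31G(d)//B3LYP-D3(BJ)/def2-SVP moves the barrier, counted from the reactant at its lowest located minimum, by 0.8 kcal/mol, which counts as about the same, both in electronic energy in the gas phase. A third check keeps the functional and changes the basis: set against B3LYP-D3(BJ)/def2-SVP, B3LYP-D3(BJ)/def2-TZVP//B3LYP-D3(BJ)/def2-SVP moves the barrier, counted from the reactant at its lowest located minimum, by 0.4 kcal/mol, which counts as about the same, both in electronic energy in the gas phase.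

Does the surrounding medium touch the number? Going from the gas phase to a conductor-like polarizable continuum model of toluene at B3LYP-D3(BJ)/def2-SVP, in electronic energy, moves the barrier, counted from the reactant at its lowest located minimum, by 0.6 kcal/mol, which counts as about the same. With the second model of that medium, going from the gas phase to the SMD (solvation model based on density) continuum model of toluene at B3LYP-D3(BJ)/def2-SVP, in electronic energy, moves the barrier, counted from the reactant at its lowest located minimum, by 0.6 kcal/mol, which counts as about the same. Two further models finish the check. The first is this: going from the gas phase to a conductor-like polarizable continuum model of acetonitrile at B3LYP-D3(BJ)/def2-SVP, in electronic energy, lowers the barrier, counted from the reactant at its lowest located minimum, by 1.1 kcal/mol. The other is this: going from the gas phase to the SMD (solvation model based on density) continuum model of acetonitrile at B3LYP-D3(BJ)/def2-SVP, in electronic energy, lowers the barrier, counted from the reactant at its lowest located minimum, by 1.4 kcal/mol.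

Where does the step lead? The path ends with a reaction energy in electronic energy between the minima at the two ends of the path at ωB97M-V/def2-TZVP//B3LYP-D3(BJ)/def2-SVP in the gas phase that comes to -1.0 kcal/mol. The geometry's own level shows a reaction energy in electronic energy between the minima at the two ends of the path at B3LYP-D3(BJ)/def2-SVP in the gas phase that comes to -1.0 kcal/mol. The relaxed molecules show a reaction energy in electronic energy between the separate, relaxed molecules of the two sides at ωB97M-V/def2-TZVP//B3LYP-D3(BJ)/def2-SVP in the gas phase that comes to 0.0 kcal/mol. The blind forecast of 0.5 kcal/mol for the reaction energy in electronic energy between the separate, relaxed molecules of the two sides at ωB97M-V/def2-TZVP//B3LYP-D3(BJ)/def2-SVP in the gas phase lies 0.5 kcal/mol over the calculated value and counts as a hit.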